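`CC[c:6]1o[cH:3][cH:8][cH:4]1.C[N:2]=[O:1]>>CC[C@:6]12O[C@H:3]([CH:8]=[CH:4]1)[N:2](C)[O:1]2`

`CS[c:6]1o[cH:3][cH:8][cH:4]1.C[N:2]=[O:1]>>CS[C@:6]12O[C@H:3]([CH:8]=[CH:4]1)[N:2](C)[O:1]2`

One class holds both reactions shown: taken from left to right as drawn, either one is a hetero-Diels-Alder reaction of a diene with a heterodienophile.

The single change between the two structures is the group on C6: an ethyl group, attached through carbon, in the ethyl member, and a methylthio group, attached through sulfur, in the methylthio member. The left-hand side of each reaction holds two molecules: a furan that bears this group on C6, with C6, C3, C8 and C4 as its ring carbons, and nitrosomethane, with its methyl group on N2 and O1 as its oxygen. The right-hand side holds one bicyclic molecule, in which a six-membered ring runs through C3, N2, O1, C6, C4 and C8. This molecule has two bonds that the left-hand side lacks, C3-N2 and C6-O1, in both members. C3-C8, C4-C6 and N2-O1 are drawn double on the left-hand side and single on the right-hand side, and C8-C4 is drawn single on the left-hand side and double on the right-hand side. On both sides the changed group sits directly on C6, an atom whose bonds change: it is an end of C4-C6 and of the new bond C6-O1.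

The same structures, those optimised in the gas phase, are used in both media; the four reaction energies are electronic energies, computed at B3LYP-D3(BJ)/def2-SVP; two reaction energies within 1.0 kcal/mol of each other are too close to call; otherwise the more negative one is named as the lower; both reaction energies are defined alike: the difference between the separate, relaxed molecules of the two sides, with the left-hand side subtracted.

In the gas phase the ethyl member shows a reaction energy of -6.0 kcal/mol, the methylthio member one of -3.0 kcal/mol: a difference of 3.0 kcal/mol, and the ethyl member lies lower.

The reaction energies in a conductor-like polarizable continuum model of acetonitrile are -6.1 kcal/mol (the ethyl member) and -3.1 kcal/mol (the methylthio member): the ethyl member is lower in reaction energy by 3.0 kcal/mol.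

The difference, the methylthio member's reaction energy less the ethyl member's, is itself a reaction energy: that of a formal exchange, the methylthio member's reaction run forwards and the ethyl member's run backwards.

From the gas phase to the conductor-like model of acetonitrile, -0.1 kcal/mol is the shift of the ethyl member's reaction energy and -0.1 kcal/mol that of the methylthio member's; the difference is +3.0 kcal/mol both times: unchanged to the tenth.

For this class the count runs over 479 pairs, which draw on 470 reactions: signs aside, the median is 2.1 kcal/mol for a reaction energy's shift and 0.6 kcal/mol for a difference's change, and 1.3 kcal/mol bounds the change in eight pairs out of ten; for the 337 pairs that can be ranked in the gas phase, the ranking in the conductor-like model of acetonitrile is the same in 318, reversed in 1 and too close to call in 18; this pair is part of that count.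

On a further pair from this class, take the difference in the conductor-like model of acetonitrile to be its value in the gas phase: within 1.3 kcal/mol of that value eight times out of ten; of the 337 ranked pairs the ranking survives in 318; single reaction energies are shifted at least twice as much, 2.1 kcal/mol against 0.6 kcal/mol in the median; the accuracy of the continuum model is not what these counts test.

The rule holds exactly here: the difference is the same to the tenth at both settings; the ethyl member stays the lower member, in the gas phase and in the conductor-like model of acetonitrile.

How often such an estimate holds was counted on some computed cases of the class; for further cases it may hold less often.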